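The moving part in both molecules is the bond between an amide carbonyl carbon and a nitrogen that carries a hydrogen and a benzene ring. Behind both geometries and energies stands the neural network potential OrbMol v2. In `c1c2[nH]cc([C:7](=[O:1])[C:6](=[O:2])[NH:4][c:3]3ccccc3Cl)c2ccc1`, compound P, that bond is C6-N4: C6 bears O2 and is joined to the ketone carbon C7, which carries O1 and an indole ring, while N4 holds H4 and a benzene ring whose carbon next to C3 bears chlorine. In `c1(c(c(NS(=O)(c2ccs[c:13]2[C:15]([NH:10][c:9]2c(cc(c(OC)c2[O:12]C)OC)C#N)=[O:8])=[O:11])on1)Cl)C`, compound Q, that bond is C15-N10: C15 bears O8 and is joined to C13 of a thiophene ring, whose neighbouring ring carbon holds a sulfonyl group with O11 and a sulfonamide nitrogen leading to an isoxazole ring with chloro and methyl groups. N10 holds H10 and a benzene ring in which C9 lies between a carbon bearing a cyano group and a carbon bearing the methoxy oxygen O12. Alike at the moving part are the amide unit and the substituted benzene ring on nitrogen. Different are the group on the carbonyl carbon, a ketone in compound P and a thiophene ring in compound Q, and the oxygen atoms on neighbouring groups: the ketone oxygen O1 in the former, the sulfonyl oxygen O11 and methoxy oxygen O12 in the latter. In each the step is a turn about the carbon-nitrogen bond in an N-aryl amide.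

C3 and H4 of compound P trade places: C3 is on the side of O2 before the turn, H4 after the turn. C6-N4 of compound P is 1.35 Å before the turn, 1.43 Å at the saddle point and 1.36 Å after the turn. The atom H4 sits on the amide nitrogen, and O1 belongs to the adjacent ketone. Before the turn H4···O1 of compound P is 2.1 Å, at the saddle point 3.6 Å, after the turn 3.8 Å. The group joined through N4-C3 of compound P turns as well, and C6-C7 of compound P turns as well on the way.

C9 and H10 of compound Q trade places: C9 is on the side of O8 before the turn, H10 after the turn. Before the turn the dihedral angle O8-C15-N10-H10 of compound Q is about -160°, at the saddle point 78°, after the turn about 10°. At the transition state the torsion O8-C15-N10-C9 of compound Q comes to -58°; it is about -5° before the turn and about -165° after the turn. At the saddle point both groups on N10 of compound Q lean toward O8, one on each face of the carbonyl plane. C15-N10 of compound Q moves from 1.36 Å through 1.43 Å at the saddle point to 1.37 Å. The angle sum at N10 of compound Q is 356° before the turn, about 345° in the transition state and 360° after the turn. C15-C13 of compound Q goes from 1.50 Å before the turn to 1.48 Å in the transition state and to 1.50 Å after the turn, and C15-O8 of compound Q moves from 1.22 Å through 1.20 Å in the transition state to 1.22 Å. The amide hydrogen H10 has a sulfonyl oxygen on the thiophene side and a methoxy oxygen on the benzene side as neighbours. H10···O11 of compound Q is 1.8 Å before the turn, 3.4 Å at the saddle and 3.9 Å after the turn. H10···O12 of compound Q moves from 2.3 Å through 3.7 Å at the saddle to 3.6 Å. The group joined through C9-N10 of compound Q turns as well, and the group joined through C15-C13 of compound Q turns as well.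

Values are gas-phase electronic energy, measured from the starting minimum. The turn takes a climb of 19.3 kcal/mol to the saddle point for compound P. A single starting conformer stands behind each barrier. Counted from the start, the final form of compound P is 4.0 kcal/mol higher. The other turn crosses a saddle point 14.2 kcal/mol above the start for compound Q. The step of compound Q ends 6.7 kcal/mol above its start. A barrier of 7.5 kcal/mol for the way back of compound Q completes the energy profile. The potential was fitted to ωB97M-V in def2-TZVPD. Every length, angle and energy above comes from that treatment. A single way over the top was computed for each molecule, and more may exist. The comparison takes both climbs from their own starting minima. Compound Q passes over a barrier 5.1 kcal/mol lower than that of compound P. It sets an amide bearing a ketone against an amide bearing a thiophene ring, with different benzene rings on nitrogen. These are different molecules, so a gap in barrier need not come from the axis alone.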